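How much does the barrier of this step depend on the level of theory?

Let us start from the structures, because they tell us what the barrier belongs to. Here is the reaction as drawn: `C[C:8]([O:7]/[C:6](O)=N\O)=[CH2:2]>>C[C:8](=[O:7])[CH2:2]/[C:6](O)=N\O`. On the left, C8 carries a methyl group, the oxygen O7 and a double bond to the methylene carbon C2. O7 links C8 to C6, and C6 carries a hydroxyl group and a double bond to a nitrogen with a hydroxyl group of its own. On the right, C6 sits on C2 and O7 belongs to C8 alone, as a carbonyl oxygen.

Now read off the changes. The bond C6-C2 forms and C6-O7 breaks. C8-O7 rises to a double bond, and C8-C2 drops to a single bond. At the saddle point, C2, C6, O7 and C8 form a ring of four atoms.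

The saddle point and the minima on both sides were optimised at B3LYP-D3(BJ)/def2-SVP in the gas phase. Every other level here is a single point on those geometries. So there are clear questions to ask. What does going to B3LYP/def2-SVP do to the barrier? What does going to M06-2X/def2-TZVP do? And how high is the barrier at each level?

For the energies that now come, the level is B3LYP-D3(BJ)/def2-SVP in the gas phase and the energies are given in electronic energy, unless something else is named; a barrier is counted from the minimum at the reactant end of the path. We begin with the level whose name stands nearest to that of the geometry's own level. Set against B3LYP-D3(BJ)/def2-SVP, B3LYP/def2-SVP//B3LYP-D3(BJ)/def2-SVP moves the barrier, counted from the minimum at the reactant end of the path, by 0.2 kcal/mol, which counts as about the same, both in electronic energy in the gas phase. Next comes a level with another functional and another basis set at once. Set against B3LYP-D3(BJ)/def2-SVP, M06-2X/def2-TZVP//B3LYP-D3(BJ)/def2-SVP raises the barrier, counted from the minimum at the reactant end of the path, by 2.2 kcal/mol, both in electronic energy in the gas phase.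

That leaves the barriers themselves. With the saddle point and the minima on both sides kept as optimised at B3LYP-D3(BJ)/def2-SVP, the barrier in electronic energy above the minimum at the reactant end of the path in the gas phase comes to 58.4 kcal/mol at B3LYP-D3(BJ)/def2-SVP, 58.2 kcal/mol at B3LYP/def2-SVP and 60.6 kcal/mol at M06-2X/def2-TZVP.

Now take the step as a whole, from one end of the path to the other. For the geometry's own level, the calculation has a reaction energy in electronic energy between the minima at the two ends of the path at B3LYP-D3(BJ)/def2-SVP in the gas phase that comes to -19.8 kcal/mol. Beside it stands a reaction energy in electronic energy between the minima at the two ends of the path at B3LYP/def2-SVP//B3LYP-D3(BJ)/def2-SVP in the gas phase that comes to -19.5 kcal/mol. Then comes a reaction energy in electronic energy between the minima at the two ends of the path at M06-2X/def2-TZVP//B3LYP-D3(BJ)/def2-SVP in the gas phase that comes to -18.0 kcal/mol.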